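A: Take `[H]/N=[C:7]1/O[C:8]1(O)/[CH:4]=[N:3]/C>>[H]/N=[c:7]1/o[c:8](O)[cH:4][n:3]1C`. N3-C7 forms. C7-C8 breaks.

B: Walk me through the drawn structures. What is the ring at the start?

A: C7, C8 and the oxygen between them make a three-membered ring. C7 is double-bonded, outside the ring, to a nitrogen that bears a hydrogen. C8 carries the hydroxyl group and C4. C4 is double-bonded to N3, and N3 bears the methyl group.

B: And the ring in the product?

A: A five-membered ring of C7, the same oxygen, C8, C4 and N3. The methyl group stays on N3, the hydroxyl group stays on C8, and the nitrogen outside the ring stays on C7.

B: So the oxygen remains bonded to both C7 and C8, and only the carbon-carbon link between them goes?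

A: Yes. The reacting atoms are N3, C4, C8 and C7, and at the saddle point they form a ring of four atoms.

B: At which level was that structure found?

A: The saddle point and the minima on both sides were optimised at B3LYP-D3(BJ)/def2-SVP, and every other level is a single point on those geometries. What follows is electronic energy at B3LYP-D3(BJ)/def2-SVP in the gas phase wherever nothing else is named, with each barrier counted from the minimum at the reactant end of the path.

B: A barrier is always a barrier at some level. How far does this one differ from level to level? What does the dispersion term do to it?

A: At B3LYP-D3(BJ)/def2-SVP, in electronic energy, the D3(BJ) dispersion term moves the barrier, counted from the minimum at the reactant end of the path, by 0.5 kcal/mol, which counts as about the same.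

B: And the two remaining levels?

A: Going from B3LYP-D3(BJ)/def2-SVP to M06-2X/def2-TZVP//B3LYP-D3(BJ)/def2-SVP, in electronic energy in the gas phase, raises the barrier, counted from the minimum at the reactant end of the path, by 5.5 kcal/mol. Next in line, going from B3LYP-D3(BJ)/def2-SVP to ωB97M-V/def2-TZVP//B3LYP-D3(BJ)/def2-SVP, in electronic energy in the gas phase, raises the barrier, counted from the minimum at the reactant end of the path, by 6.0 kcal/mol.

B: Then the barriers themselves, level by level?

A: With the saddle point and the minima on both sides kept as optimised at B3LYP-D3(BJ)/def2-SVP, the barrier in electronic energy above the minimum at the reactant end of the path in the gas phase comes to 45.6 kcal/mol at B3LYP-D3(BJ)/def2-SVP, 46.1 kcal/mol at B3LYP/def2-SVP, 51.1 kcal/mol at M06-2X/def2-TZVP and 51.5 kcal/mol at ωB97M-V/def2-TZVP.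

B: And the energy between the two ends of the path, in the same order of levels?

A: The calculation gives a reaction energy of -35.2 kcal/mol in electronic energy between the minima at the two ends of the path at B3LYP-D3(BJ)/def2-SVP in the gas phase. Next comes a reaction energy of -34.0 kcal/mol in electronic energy between the minima at the two ends of the path at B3LYP/def2-SVP//B3LYP-D3(BJ)/def2-SVP in the gas phase. The two remaining levels give a reaction energy of -32.9 kcal/mol in electronic energy between the minima at the two ends of the path at M06-2X/def2-TZVP//B3LYP-D3(BJ)/def2-SVP in the gas phase and a reaction energy of -31.4 kcal/mol in electronic energy between the minima at the two ends of the path at ωB97M-V/def2-TZVP//B3LYP-D3(BJ)/def2-SVP in the gas phase.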